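Which bonds change in the step `CCC[C@H:5]1[CH2:1][CH2:8][C:6]1=O>>CCC[CH:5]=[C:6]=O.[CH2:1]=[CH2:8]`, and what stands on each side? C5 bears a propyl chain and one hydrogen, and its ring neighbour C6 is a carbonyl carbon with a doubly bonded oxygen. C1 and C8 are methylene groups. As drawn, from left to right, this step is a [2+2] cycloreversion of a cyclobutanone to a ketene and an alkene. The reactant `CCC[C@H:5]1[CH2:1][CH2:8][C:6]1=O` is a ring of four carbons, joined in the order C5, C1, C8, C6. The product side holds two molecules: the ketene `CCC[CH:5]=[C:6]=O`, which carries C5, C6, the oxygen and the propyl chain, and ethene `[CH2:1]=[CH2:8]`, made up of C1 and C8. C5-C1 breaks, and C8-C6 breaks. No bond joins atoms that were apart in the reactant: C5-C6 rises to a double bond, and C1-C8 rises to a double bond. C5 is a stereocentre as drawn in the reactant, and in the ketene it has no stereo mark. A reaction energy is the difference between the separate, relaxed molecules of the two sides; the geometries come from B3LYP-D3(BJ)/def2-SVP and stay the same at both levels; the comparison is of electronic energies in the gas phase. From B3LYP-D3(BJ)/def2-SVP to B3LYP-D3(BJ)/def2-TZVP this step's reaction energy goes from 31.1 kcal/mol to 24.0 kcal/mol, a shift of -7.1 kcal/mol. Over 53 counted steps of this class, the median shift is -6.6 kcal/mol, with eight of ten between -7.3 kcal/mol and -6.1 kcal/mol; this step is among those counted and lies inside that span. For a further step of this class, take 6.6 kcal/mol off the value at B3LYP-D3(BJ)/def2-SVP, and the result estimates its reaction energy at B3LYP-D3(BJ)/def2-TZVP, give or take 0.7 kcal/mol, that span's farthest reach from its median; such a margin covers the move from one level to the other and says nothing of the error left at the second. For this step the rule yields 31.1 kcal/mol less 6.6 kcal/mol, that is 24.5 kcal/mol, against 24.0 kcal/mol at B3LYP-D3(BJ)/def2-TZVP, a gap of 0.5 kcal/mol, inside the margin.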